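`C[N:2]=[N+:3]=[N-:8].C/[CH:7]=[CH:1]\C1CCC1`

Let us look at the board. N2 carries the methyl group of the azide, N3 is the central nitrogen, and N8 is the bare terminal nitrogen. On the alkene, C7 carries a methyl group and C1 carries a cyclobutyl ring, and the two groups stand cis across C1-C7. Here is the step as we draw it: `C[N:2]=[N+:3]=[N-:8].C/[CH:7]=[CH:1]\C1CCC1>>C[N:2]1[N:3]=[N:8][C@@H:7](C)[C@H:1]1C1CCC1`.

The step drawn here, read from left to right, is a 1,3-dipolar cycloaddition of an azide to an alkene.

Reading the drawing, N2-C1 forms and N8-C7 forms. C1-C7 drops to a single bond, and N2-N3 drops to a single bond. The new ring holds N2, N3, N8, C7 and C1, five atoms in all.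

How high is the climb, and where does the step end? Let us first hear a forecaster who had the structures and no numbers. The forecaster reasoned that azides were sluggish dipoles. It reasoned that an alkene carrying only alkyl groups would be a poor partner. The forecaster expected a wide frontier orbital gap because neither a strong donor nor an acceptor was present. The forecaster thought that the methyl group on C7 and the cyclobutyl ring on C1 would eclipse each other at the transition state and push the barrier up. The forecaster judged that the cyclobutyl ring would add to the barrier beyond what a methyl group would do. For the far end of the path, the forecaster reasoned that two pi bonds would be exchanged for two sigma bonds, with a nitrogen-nitrogen double bond retained. The forecaster thought that the eclipsed cis groups in the product would temper the gain. The forecaster concluded that the electronic energy should still end clearly downhill from the separated molecules.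

Now we fix the setting, unless another is named: electronic energy, ωB97M-V/def2-TZVP//B3LYP-D3(BJ)/def2-SVP, the gas phase, with a barrier measured from the separated molecules.

The calculation gives a 19.9 kcal/mol barrier in electronic energy above the separated molecules at ωB97M-V/def2-TZVP//B3LYP-D3(BJ)/def2-SVP in the gas phase. The blind forecast of 25.0 kcal/mol for the barrier in electronic energy above the separated molecules at ωB97M-V/def2-TZVP//B3LYP-D3(BJ)/def2-SVP in the gas phase came out 5.1 kcal/mol too high.

Let us walk through the kinds of energy for this same saddle point. With zero-point energy included, we arrive at a 21.0 kcal/mol barrier in electronic energy with zero-point energy above the separated molecules at ωB97M-V/def2-TZVP//B3LYP-D3(BJ)/def2-SVP in the gas phase. Enthalpy gives a 20.3 kcal/mol barrier in enthalpy above the separated molecules at ωB97M-V/def2-TZVP//B3LYP-D3(BJ)/def2-SVP in the gas phase. Free energy comes next, and here we reach a 33.8 kcal/mol barrier in free energy (harmonic, 1 atm) above the separated molecules at ωB97M-V/def2-TZVP//B3LYP-D3(BJ)/def2-SVP in the gas phase.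

The treatment of low modes after Grimme places the entropy of each vibration between that of a harmonic oscillator and that of a free rotor, closer to the rotor the softer the vibration, while zero-point energy and enthalpy stay harmonic. That treatment yields a 34.1 kcal/mol barrier in free energy (low modes after Grimme, 1 atm) above the separated molecules at ωB97M-V/def2-TZVP//B3LYP-D3(BJ)/def2-SVP in the gas phase. On the other standard state we have a 32.2 kcal/mol barrier in free energy (low modes after Grimme, 1 M) above the separated molecules at ωB97M-V/def2-TZVP//B3LYP-D3(BJ)/def2-SVP in the gas phase. The harmonic treatment on that standard state gives a 31.9 kcal/mol barrier in free energy (harmonic, 1 M) above the separated molecules at ωB97M-V/def2-TZVP//B3LYP-D3(BJ)/def2-SVP in the gas phase.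

Now to where the step leads. We find a reaction energy that comes to -24.4 kcal/mol in electronic energy between the minima at the two ends of the path at B3LYP-D3(BJ)/def2-SVP in the gas phase. We also have a reaction energy that comes to -29.2 kcal/mol in electronic energy between the minima at the two ends of the path at ωB97M-V/def2-TZVP//B3LYP-D3(BJ)/def2-SVP in the gas phase. Finally we reach a reaction energy that comes to -33.6 kcal/mol in electronic energy between the separate, relaxed molecules of the two sides at ωB97M-V/def2-TZVP//B3LYP-D3(BJ)/def2-SVP in the gas phase. The blind forecast of -20.0 kcal/mol for the reaction energy in electronic energy between the separate, relaxed molecules of the two sides at ωB97M-V/def2-TZVP//B3LYP-D3(BJ)/def2-SVP in the gas phase came out 13.6 kcal/mol too high.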